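Anyone planning to make this ring starts with what sits around the reacting atoms in the drawing: `C[N+:4](=[CH2:5])[N-:9]C(=O)C(F)(F)F.CS(=O)(=O)[C:7](C)=[CH2:1]>>CS(=O)(=O)[C@@:7]1(C)[N:9](C(=O)C(F)(F)F)[N:4](C)[CH2:5][CH2:1]1`. As drawn, from left to right, this step is a 1,3-dipolar cycloaddition of an azomethine imine to an alkene.

The dipole on the left has three atoms in a row: C5, N4 and N9. C5 is a methylene end, with two hydrogens and a double bond to N4. N4 bears a methyl group and the formal plus charge. N9 bears the formal minus charge and a trifluoroacetyl group, whose carbonyl carbon stands directly on that nitrogen. The alkene partner has all its substituents at one end. C1 is a methylene end, while C7 bears a methyl group and a methylsulfonyl group, whose sulfur stands directly on that carbon. The right-hand side holds one molecule, a ring of five atoms with two neighbouring nitrogens and no formal charges. Going round this ring from N9, the atoms run N4, C5, C1, C7, and back to N9. Two bonds are new on the product side. C5-C1 forms between the two methylene ends, and N9-C7 forms between the negatively charged nitrogen and the substituted alkene carbon. C5-N4 drops to a single bond, and C1-C7 drops to a single bond. C7 becomes a stereocentre, drawn in the product with one configuration.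

For both reaction energies the reactant side's energy is taken off the product side's: a difference between the separate, relaxed molecules of the two sides; throughout this class two molecules become one; a single level serves throughout, B3LYP-D3(BJ)/def2-SVP in the gas phase, for geometries and harmonic frequencies too; each species counts as an ideal gas at 1 atm, 298.15 K. The electronic reaction energy of this step, -50.8 kcal/mol, becomes -30.5 kcal/mol in free energy: the correction amounts to +20.3 kcal/mol. By itself the entropy term is +16.8 kcal/mol: of two molecules' translation and rotation only one molecule's is left in the product; beside the entropy term stands +3.5 kcal/mol of zero-point energy and thermal enthalpy. Over all 22,021 computed steps in which two molecules become one, whatever their class, none larger than 28 non-hydrogen atoms, the correction has a median of +18.1 kcal/mol, and four in five lie between +16.1 kcal/mol and +19.7 kcal/mol; so a step of no known class is estimated by its electronic reaction energy plus 18.1 kcal/mol, with 2.0 kcal/mol as the margin. That margin comes from the classes counted, most of them cycloadditions, and does not hold for every class: many steps that join two molecules add only about 15 kcal/mol. Counting this class alone, 238 steps give a median correction of +18.7 kcal/mol, four in five between +17.7 kcal/mol and +19.7 kcal/mol; this step lies over that range. The class's rule gives a further step's reaction energy in free energy as its electronic reaction energy plus 18.7 kcal/mol, give or take 1.0 kcal/mol, that range's farthest reach from its median; both margins are on the correction between the two kinds of energy, neither on the level's own error. The coarser rule, worked on this step, gives -32.7 kcal/mol where the calculation has -30.5 kcal/mol: 2.2 kcal/mol apart, outside the coarser rule's margin of 2.0 kcal/mol. With the class known, -50.8 kcal/mol plus 18.7 kcal/mol comes to -32.1 kcal/mol, which leaves 1.6 kcal/mol to the computed -30.5 kcal/mol, outside the class's margin of 1.0 kcal/mol; on this step the class's rule is the closer of the two.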